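Which groups sit at the reacting atoms of this step, and which bonds change? Let us take the drawing slowly: `COC(=O)CC[CH2:7][N+:2]#[C-:6]>>COC(=O)CC[CH2:7][C:6]#[N:2]`. The step drawn here, read from left to right, is a rearrangement of an isocyanide to a nitrile.

Start with C7 on the left-hand side. It is a methylene carbon at the end of a chain of three methylene groups, and the other end of that chain carries a methyl ester group. Besides its two hydrogens and its neighbour in the chain, C7 is bonded to N2. N2 bears a formal positive charge and is triply bonded to C6, which bears a formal negative charge and is the terminal atom at that end of the molecule. The right-hand molecule is a methyl ester with a cyano group at the end of its chain. There C6 stands between C7 and N2, N2 is the terminal atom, and neither atom carries a formal charge. Reading across the arrow, C7-C6 forms and C7-N2 breaks.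

All energies are electronic energies in the gas phase; both levels are run on one set of geometries, from B3LYP-D3(BJ)/def2-SVP; by reaction energy is meant the difference between the reactant and the product, each at its lowest located minimum. This step's reaction energy is -19.9 kcal/mol at B3LYP-D3(BJ)/def2-SVP and -21.3 kcal/mol at B3LYP-D3(BJ)/def2-TZVP: a shift of -1.4 kcal/mol. Within the class, over 192 counted steps, shifts run from -1.7 kcal/mol to -1.3 kcal/mol in eight cases of ten, with a median of -1.6 kcal/mol; this step, one of those counted, lies inside that span. With a further step of this class in hand, the estimate of the reaction energy at B3LYP-D3(BJ)/def2-TZVP is the value at B3LYP-D3(BJ)/def2-SVP less 1.6 kcal/mol, allowing 0.3 kcal/mol, that span's farthest reach from its median; it is the shift's spread that the margin measures: how near either level comes to the true value is another matter. Applied to this step, the rule turns -19.9 kcal/mol into -21.5 kcal/mol (less 1.6 kcal/mol); the value computed at B3LYP-D3(BJ)/def2-TZVP is -21.3 kcal/mol, a gap of 0.2 kcal/mol, inside the margin.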